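`C[S:7]C1=CC(=O)CCC1.C[C:1](=[O:9])[O:8][OH:5]`

The sulfur S7 carries a methyl group and is bonded to the beta carbon of a six-membered cyclic enone, so the alkene carbon next to S7 leads on to the ring carbonyl. In the peracid, the peroxide oxygen O5 carries H5 and is bonded to O8. O8 is bonded to the carbonyl carbon C1, which carries a methyl group and the carbonyl oxygen O9. The step as drawn is `C[S:7]C1=CC(=O)CCC1.C[C:1](=[O:9])[O:8][OH:5]>>C[S@@:7](C1=CC(=O)CCC1)=[O:5].C[C:1]([OH:9])=[O:8]`. The step drawn here, read from left to right, is an oxidation of a sulfide or thiophene at sulfur by a peracid. Two bonds form and two break: S7-O5 and H5-O9 form, while O5-H5 and O5-O8 break.

From the structures one would expect the sulfur lone pair to attack O5 as the peroxide bond gives way. The forecaster reasoned that conjugation through the alkene into the ring carbonyl would drain electron density from S7. It reasoned that this sulfur would be a poorer nucleophile than that of a plain dialkyl sulfide. The barrier should therefore lie above that of a plain alkyl sulfide, but the easy peroxide cleavage and the strong new sulfur-oxygen bond should keep it in check. The forecaster pictured the nucleophilic attack as driving the step, with S7-O5 changing earlier than O5-H5. The proton shift to O9 should complete only once the peroxide bond is largely ruptured, so the forecaster expected two stages through one transition state: oxygen transfer, then proton relay. The forecaster expected a central transition state, because a deactivated sulfur would have to commit more to the new bond before the peroxide gave way.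

Unless something else is named, an energy here is an electronic energy at B3LYP-D3(BJ)/def2-SVP in the gas phase, and a barrier is counted from the complex of the two partners. The bond orders are of Wiberg's kind, in the IAO basis. The calculated path is followed through S7, O5 and H5: 2% into the stretch of the path in which the bonds change, the electronic energy at B3LYP-D3(BJ)/def2-SVP in the gas phase stands at 12.7 kcal/mol above the complex of the two partners; S7-O5 is 2.49 Å long (bond order 0.08), H5-O9 is 1.75 Å long (0.09), O5-H5 is 0.99 Å long (0.75), O5-O8 is 1.48 Å long (0.90).

Where does the transition state lie? The transition state lies at 46% of the stretch of the path in which the bonds change. The blind forecast that the transition state would be central does not hold: the four forming and breaking bonds have made 30% of their change in bond order at the transition state, on average: by that measure (under 40% early, over 60% late) it is early; where it lies on the way, in per cent of the stretch, is another measure.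

How high is the climb? It comes out as a 28.3 kcal/mol barrier in electronic energy above the complex of the two partners at ωB97M-V/def2-TZVP//B3LYP-D3(BJ)/def2-SVP in the gas phase. The profile along the path carries a 21.9 kcal/mol barrier in electronic energy above the complex of the two partners at B3LYP-D3(BJ)/def2-SVP in the gas phase. The blind forecast of 18.0 kcal/mol for the barrier in electronic energy above the complex of the two partners at B3LYP-D3(BJ)/def2-SVP in the gas phase was 3.9 kcal/mol too low.

Do the bonds change together or one after the other? The blind forecast that the path would run in two stages does not hold: along the path the bonds change in one stage. Now the sequence. The forecast that S7-O5 would change before O5-H5 along the path holds: along the path O5-H5 lags behind S7-O5. S7-O5 reaches half of its change at 54% of the stretch of the path in which the bonds change, while O5-H5 reaches half of its change at 87% of that stretch. On the side of the proton, along the path H5-O9 and O5-H5 change together.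

Further on, O5-O8 and H5-O9 are the bonds to read: 74% into the stretch of the path in which the bonds change, the electronic energy at B3LYP-D3(BJ)/def2-SVP in the gas phase stands at 17.0 kcal/mol above the complex of the two partners; S7-O5 is 1.80 Å long (bond order 0.78), H5-O9 is 1.51 Å long (0.25), O5-H5 is 1.07 Å long (0.61), O5-O8 is 2.15 Å long (0.17). At 74% of that stretch the path is not yet at its end: the energy there lies 49.1 kcal/mol above the minimum at the product end of the path. The calculation gives a reaction energy of -32.1 kcal/mol in electronic energy between the minima at the two ends of the path at B3LYP-D3(BJ)/def2-SVP in the gas phase. A basis as small as def2-SVP describes oxidised sulfur poorly. On the same geometries the more reliable ωB97M-V/def2-TZVP gives this step a reaction energy of -42.8 kcal/mol.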